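`Cl/[CH:4]=[CH:1]\[CH2:3][N:5]=[N+:9]=[N-:8]`

The bonds to be made and broken, N8-C4 and N5-C3, belong to `Cl/[CH:4]=[CH:1]\[CH2:3][N:5]=[N+:9]=[N-:8]>>Cl[C@@H:4]([N:8]=[N+:9]=[N-:5])[CH:1]=[CH2:3]`. As drawn, from left to right, this step is a [3,3]-sigmatropic shift of an allylic azide (Winstein rearrangement). The reactant has a chain of three carbons: C3 is a methylene carbon bearing the azide group through N5, C1 and C4 are joined by a double bond, and C4 carries the chlorine, which stands cis to C3 across that double bond. In the azide group, N5 is bound to carbon, N9 is the central atom with the formal positive charge, and N8 is the free end with the formal negative charge. N8-C4 forms at the chlorine-bearing carbon, and N5-C3 breaks at the other end of the chain. C1-C4 drops to a single bond and C3-C1 rises to a double bond. In the product, C4 is a stereocentre bearing hydrogen, chlorine, N8 and a vinyl group with C3 as its methylene end, and N5 is the free end of the azide group.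
Both barriers are electronic energies in the gas phase, counted from the reactant at its lowest located minimum, on geometries from B3LYP-D3(BJ)/def2-SVP. 28.4 kcal/mol at B3LYP-D3(BJ)/def2-SVP, 26.1 kcal/mol at B3LYP-D3(BJ)/def2-TZVP: this step's barrier moves by -2.3 kcal/mol between the two. For that change the class's median is -2.2 kcal/mol over 71 steps computed alike; eight of ten lie between -2.6 kcal/mol and -1.6 kcal/mol; this step lies inside that span. The barrier at B3LYP-D3(BJ)/def2-TZVP of a next step computed alike is estimated by its barrier at B3LYP-D3(BJ)/def2-SVP with the class's median added, give or take 0.6 kcal/mol: it held in eight of ten or more of these steps. Left as it stands, this step's 28.4 kcal/mol at B3LYP-D3(BJ)/def2-SVP lies 2.3 kcal/mol from its barrier at B3LYP-D3(BJ)/def2-TZVP; once the median is added the distance is 0.1 kcal/mol (the sum: 26.2 kcal/mol): within the allowance. This step is itself among the 71 steps counted.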